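The ring of reacting atoms at the saddle point of `CC(=O)O[C:3]([CH:5]=[CH2:8])=[CH2:7].FC[CH:1]=[O:9]>>CC(=O)O[C:3]1=[CH:5][CH2:8][C@@H:1](CF)[O:9][CH2:7]1` has six members: C1, O9, C7, C3, C5 and C8. The step drawn here, read from left to right, is a hetero-Diels-Alder reaction of a diene with a heterodienophile. In the diene `[CH2:8]=[CH:5][C:3](=[CH2:7])OC(C)=O` the double bonds C3-C7 and C8-C5 are joined through the single bond C5-C3, so the chain C7, C3, C5, C8 has a methylene carbon at each end, and C3 carries the acetyloxy group. The heterodienophile `[O:9]=[CH:1]CF` brings the carbonyl bond C1-O9, and C1 carries a hydrogen and the fluoromethyl group. Setting the two sides of the drawing against each other, two bonds form: C8-C1 joins one methylene end to the carbonyl carbon, and C7-O9 joins the other methylene end to the carbonyl oxygen. C5-C3 rises to a double bond, and C8-C5, C3-C7 and C1-O9 each drop to a single bond. The product `CC(=O)O[C:3]1=[CH:5][CH2:8][C@@H:1](CF)[O:9][CH2:7]1` is a six-membered ring of five carbons and O9, with the acetyloxy group on C3. The transition state of this step is endo. The saddle point and the minima on both sides were optimised at B3LYP-D3(BJ)/def2-SVP in the gas phase, and every other level here is a single point on those structures. How high is the barrier at the level of the geometry, and what separates the two sides in energy? What does each other level give for this saddle point, and how far does that number lie from the first one? Energies are given in electronic energy at B3LYP-D3(BJ)/def2-SVP in the gas phase and a barrier is counted from the separated molecules, unless something else is named. For the saddle point the calculation gives a barrier of 15.9 kcal/mol above the separated molecules, in electronic energy at B3LYP-D3(BJ)/def2-SVP in the gas phase. The step as drawn has a reaction energy of -30.4 kcal/mol between the separate, relaxed molecules of the two sides, in electronic energy at B3LYP-D3(BJ)/def2-SVP in the gas phase.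

The next level, B3LYP-D3(BJ)/6-31G(d), changes the basis set alone. The single point on the saddle point yields a barrier of 15.0 kcal/mol above the separated molecules, in electronic energy at B3LYP-D3(BJ)/6-31G(d)//B3LYP-D3(BJ)/def2-SVP in the gas phase. For the two sides it yields a reaction energy of -30.8 kcal/mol between the separate, relaxed molecules of the two sides, in electronic energy at B3LYP-D3(BJ)/6-31G(d)//B3LYP-D3(BJ)/def2-SVP in the gas phase. Set against B3LYP-D3(BJ)/def2-SVP, B3LYP-D3(BJ)/6-31G(d)//B3LYP-D3(BJ)/def2-SVP moves the barrier, counted from the separated molecules, by 0.9 kcal/mol: the two values count as about the same; both barriers are in electronic energy in the gas phase.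

Two levels remain, PBE0-D3(BJ)/def2-TZVP and M06-2X/def2-TZVP, and they share a basis set. The former puts the saddle point at a barrier of 17.5 kcal/mol above the separated molecules, in electronic energy at PBE0-D3(BJ)/def2-TZVP//B3LYP-D3(BJ)/def2-SVP in the gas phase. Its figure for the step is a reaction energy of -33.8 kcal/mol between the separate, relaxed molecules of the two sides, in electronic energy at PBE0-D3(BJ)/def2-TZVP//B3LYP-D3(BJ)/def2-SVP in the gas phase. Set against B3LYP-D3(BJ)/def2-SVP, PBE0-D3(BJ)/def2-TZVP//B3LYP-D3(BJ)/def2-SVP raises the barrier, counted from the separated molecules, by 1.6 kcal/mol; both barriers are in electronic energy in the gas phase. The latter assigns the saddle point a barrier of 22.3 kcal/mol above the separated molecules, in electronic energy at M06-2X/def2-TZVP//B3LYP-D3(BJ)/def2-SVP in the gas phase. For the step as drawn it has a reaction energy of -31.6 kcal/mol between the separate, relaxed molecules of the two sides, in electronic energy at M06-2X/def2-TZVP//B3LYP-D3(BJ)/def2-SVP in the gas phase. Set against B3LYP-D3(BJ)/def2-SVP, M06-2X/def2-TZVP//B3LYP-D3(BJ)/def2-SVP raises the barrier, counted from the separated molecules, by 6.4 kcal/mol; both barriers are in electronic energy in the gas phase.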